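`C[C@@H:3]1[CH2:2][C:1](c2c(F)c(F)c(F)c(F)c2F)=[N:5]1`

Take C2-C3, C2-C1, N5-C3 and C1-N5, the bonds that change in this reaction: `C[C@@H:3]1[CH2:2][C:1](c2c(F)c(F)c(F)c(F)c2F)=[N:5]1>>C/[CH:3]=[N:5]\[C:1](c1c(F)c(F)c(F)c(F)c1F)=[CH2:2]`. As drawn, from left to right, this step is a four-electron ring opening of a 1-azetine.

What do you have on the left? The reactant, `C[C@@H:3]1[CH2:2][C:1](c2c(F)c(F)c(F)c(F)c2F)=[N:5]1`, holds a ring of four atoms: C1, C2, C3 and N5. Trace it round with me. C1 carries a double bond to N5, N5 is singly bonded to C3, C3 is singly bonded to C2, and C2 is singly bonded to C1. What do you have on the right? The product, `[CH2:2]=[C:1](/[N:5]=[CH:3]\C)c1c(F)c(F)c(F)c(F)c1F`, is an open chain running from C2 through C1 and N5 to C3, with a double bond at each end and a single bond in the middle.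

Now go through the bonds one at a time. Which bond is broken? C2-C3 breaks, and C2 and C3 are no longer joined in the product. Which bonds are made? No new bond joins atoms that were apart. Instead, C2-C1 rises to a double bond. N5-C3 also rises to a double bond. C1-N5 drops to a single bond. Count the double bonds in the chain of labelled atoms and you find one on the left and two on the right.

What does each of these atoms carry? C1 bears a pentafluorophenyl group, attached through a carbon of the aromatic ring, with fluorine on each of the other five ring carbons. That group stays on C1 in the product. C3 bears a methyl group and one hydrogen on both sides of the arrow. On the left, C3 is a stereocentre as drawn; on the right, it is a doubly bonded carbon and the stereocentre is gone. C2 is a methylene carbon in the ring and a methylene end in the product, with two hydrogens throughout and no other group. N5 bears no group at all: its only neighbours are C1 and C3. So the bond that breaks joins a bare methylene carbon to the carbon with the methyl group, and the pentafluorophenyl group stands on the atom next to C2.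

At B3LYP-D3(BJ)/def2-SVP in the gas phase: electronic energies, counted from the minimum at the reactant end of the path; a bond's progress is the share made of its change in Wiberg bond order between the path's two ends. This step's barrier is 38.8 kcal/mol and its reaction energy -3.4 kcal/mol. The saddle point in numbers: C2-C3 2.16 Å (bond order 0.54). The breaking bond has come 47% of its way at the saddle point; the 284 steps of its class computed alike show a median of 46%, eight of ten between 44% and 50%: this step lies inside that span. Cut in two at their median reaction energy, -6.2 kcal/mol, these steps part so: the more downhill half has its saddle points at a median of 45%, the other half at 47%: in this class the bonds have come less far at the saddle points of the more downhill steps; this step is of the less downhill half. Its class beside two others computed alike, in the order of their median reaction energies; each gives that median and the median of how far the bonds have come at the saddle points: 67 steps of the kind a diimide reduction of an alkyne: -89.5 kcal/mol, 15%; 2,117 steps of the kind a Claisen-type [3,3]-sigmatropic rearrangement of an allyl vinyl or allyl aryl ether, sulfide or amine: -16.3 kcal/mol, 44%; this step's own class, 284 steps: -6.2 kcal/mol, 46%. A next step of this step's class has 4 points to allow for around the class's median: eight of ten or more of its steps keep within that; less far the more downhill that next step is.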